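Question: how high is the barrier for the addition of `C=CC(=O)NC` to `COc1ccoc1`, and what does each way of quoting it say?

Start with the structures as drawn. In `CO[c:9]1[cH:4][cH:6]o[cH:3]1` a methoxy group stands on C9, and C3 and C6 flank the ring oxygen. In `CNC(=O)[CH:2]=[CH2:1]` the methylamide carbonyl stands on C2, while C1 is a methylene end. C6-C2 forms and C3-C1 forms, giving `CNC(=O)[C@@H]1C[C@H]2O[C@@H]1C=C2OC`. The reacting atoms make a ring of six atoms at the endo transition state.

The forecaster reasoned that the methoxy group would push electron density toward C3. It reasoned that the amide carbonyl would make C1 the end that accepts density, so the pairing should ease the climb. The forecaster judged the amide to be a weak helper. It expected the furan ring to pay for giving up its cyclic stabilisation, and it expected this to leave the product only moderately below the reactants.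

Before any energy, the convention: what follows is electronic energy at ωB97M-V/def2-TZVP on geometries from B3LYP-D3(BJ)/def2-SVP in the gas phase wherever nothing else is named, with each barrier counted from the separated molecules. The saddle point then stands as a 12.6 kcal/mol barrier in electronic energy above the separated molecules at ωB97M-V/def2-TZVP//B3LYP-D3(BJ)/def2-SVP in the gas phase. The blind forecast of 19.0 kcal/mol for the barrier in electronic energy above the separated molecules at ωB97M-V/def2-TZVP//B3LYP-D3(BJ)/def2-SVP in the gas phase was 6.4 kcal/mol too high. On the product side, the blind forecast of -13.0 kcal/mol for the reaction energy in electronic energy between the separate, relaxed molecules of the two sides at ωB97M-V/def2-TZVP//B3LYP-D3(BJ)/def2-SVP in the gas phase was 7.9 kcal/mol too high.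

Now the kinds of energy. With vibrations included, going from electronic energy to electronic energy with zero-point energy at B3LYP-D3(BJ)/def2-SVP in the gas phase raises the barrier, counted from the separated molecules, by 1.5 kcal/mol. One kind further, going from electronic energy to enthalpy at B3LYP-D3(BJ)/def2-SVP in the gas phase moves the barrier, counted from the separated molecules, by 0.9 kcal/mol, which counts as about the same. The free energy of activation is the difference in free energy between the transition state and the chosen starting point, and it is the quantity that enters the rate constant. For this step the calculation finds a 27.3 kcal/mol barrier in free energy (harmonic, 1 atm) above the separated molecules at ωB97M-V/def2-TZVP//B3LYP-D3(BJ)/def2-SVP in the gas phase. Changing the standard state leaves a 25.4 kcal/mol barrier in free energy (harmonic, 1 M) above the separated molecules at ωB97M-V/def2-TZVP//B3LYP-D3(BJ)/def2-SVP in the gas phase. With the other treatment of the low modes the result is a 26.0 kcal/mol barrier in free energy (low modes after Grimme, 1 M) above the separated molecules at ωB97M-V/def2-TZVP//B3LYP-D3(BJ)/def2-SVP in the gas phase.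

Last, the starting point of the count. The two partners can meet in a complex, and from there the optimised structures show a 17.4 kcal/mol barrier in electronic energy above the complex of the two partners at ωB97M-V/def2-TZVP//B3LYP-D3(BJ)/def2-SVP in the gas phase.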